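`O=[C:10]([O:12][c:9]1[c:8]([cH:11]cc([cH:7]1)F)-[c:4]1[cH:5]c(C(F)(F)F)n[n:1]1-[c:6]1ccc(S(=O)(N)=O)cc1)C`

You are looking at a chain of rings. A benzene ring carrying a fluorine and an acetoxy group is joined through a single bond to a five-membered pyrazole ring, and the pyrazole holds a second benzene ring on its nitrogen N1. That second ring bears a sulfonamide group opposite C6, and a trifluoromethyl group sits on the far side of the pyrazole. `O=[C:10]([O:12][c:9]1[c:8]([cH:11]cc([cH:7]1)F)-[c:4]1[cH:5]c(C(F)(F)F)n[n:1]1-[c:6]1ccc(S(=O)(N)=O)cc1)C` Find the bond C8-C4, which links the fluorinated ring to the pyrazole, for that is your moving part. What happens here is the passage of two joined aromatic rings through a common plane. Which atoms stand guard at this bond? Of the four atoms beside the axis, C11 bears a hydrogen, C9 bears an ester oxygen, C5 bears a hydrogen and N1 bears an aryl ring. In the flat form C9 lines up with C5, and C11 with N1. Keep your eye on this passage alone. A second flat form, C9 beside N1, was left out. And where do the numbers in this account come from? Both geometries and energies were obtained with OrbMol v2 (a neural network potential).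

The forecaster, working blind from the drawing, began with the five-membered ring and its neighbour on each side of C4. In this passage O12 came beside the little hydrogen H5 while H11 pointed at N1 and its aryl group, and the forecaster judged this the more forgiving route, since the acetoxy group met only a hydrogen. The wider outer angles of the pyrazole were thought to ease the contact of O12 with H5, and the acetoxy group was pictured standing roughly upright from its ring, with C10 held out of the way. The contact of H11 with C6 and its neighbouring hydrogens was taken as the harder one, and the aryl ring on N1 was pictured turning almost square to the pyrazole and bending away while the bonds at C4 and C8 splayed open. The forecaster also weighed the lost face-to-edge contact between the neighbouring aryl rings against some conjugation regained across C8-C4. All this pointed to a barrier well above that of plain biphenyl yet still moderate, with the rings at the start turned well apart as a compromise.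

Now leave the forecast and follow the calculation from the starting form, over the saddle point, to the form after the turn. The potential approximates ωB97M-V/def2-TZVPD. Keep that in mind as you read the energies of the path. The measure is gas-phase electronic energy, from the starting form. The passage costs a barrier of 10.1 kcal/mol. The path was traced from one initial conformer. The guess of 7.0 kcal/mol for the barrier ended up 3.1 kcal/mol too low. The step ends 2.2 kcal/mol above its start, leaving a barrier of 7.9 kcal/mol for the way back.

What about the shape along the way? Before the turn the twist about C8-C4 is about 50°, at the transition state 1°, after the turn about 75°. On the twist at the start the forecaster gave 55°, which is about 5° too wide. Do the atoms at the axis truly line up? At the transition state the dihedral angle C9-C8-C4-N1 comes to 180°. Do the bonds at C8 splay open, as the forecaster pictured? The angle C9-C8-C4 is 121° at all three points. And the two contacts the forecaster worried over? At the transition state, where C9 meets C5, O12···H5 is down to 2.24 Å. At the saddle point, where C11 meets N1, H11···C6 is down to 2.28 Å. What else moves while the rings pass? A turn about O12-C9 comes with the motion, and the group joined through N1-C6 turns as well.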